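On seeing the reaction `CC(C)/[CH:9]=[S+:7]/[O-:8].c1cc([CH:4]=[CH2:6])cs1>>CC(C)[C@@H:9]1[S:7][O:8][CH2:6][C@@H:4]1c1ccsc1`, the forecaster thought of the carbon, sulfur and oxygen of the first molecule as a three-atom unit that would close onto the two vinyl carbons of the second. As drawn, from left to right, this step is a 1,3-dipolar cycloaddition of a sulfine (a thiocarbonyl oxide) to an alkene. Here partner A is `CC(C)/[CH:9]=[S+:7]/[O-:8]`, which bears S7, O8 and C9, and partner B is `[CH2:6]=[CH:4]c1ccsc1`, which bears C4 and C6. S7 is bonded to both C9 and O8, and C9 bears the isopropyl group. C4 bears the thiophene ring and is double-bonded to the terminal C6. Two bonds form, C9-C4 and O8-C6, and they close a ring of five atoms: C9, S7, O8, C6 and C4.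

The forecaster reasoned that C9 would be the nucleophilic end of the dipole and O8 its electronegative end. It reasoned that C6 should be the natural site of first contact on the alkene, and that the thiophene ring would stabilize the electron deficiency left on C4. The forecaster judged that these two polarizations would pull in opposite directions on the order of bond formation, so it expected a concerted event with two forming bonds close in length. It expected the isopropyl group on C9 to hamper the carbon-carbon approach and the oxygen end to reach the open terminal carbon. Even so, the forecaster expected C9-C4 to be a little shorter than O8-C6 at the transition state. For the height of the climb, the forecaster judged partner A a moderate dipole and partner B a moderately activated alkene. It expected the lost conjugation of the vinyl group to add to the barrier. The transition state should be central in position, with both forming bonds still extended and the ring not yet close to its product geometry.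

Now the path as computed. Along the path the bonds change in one stage. Turning to the carbon-carbon bond, the calculation has C9-C4 measuring 2.29 Å at the transition state. The forecast of 2.25 Å for C9-C4 came out 0.04 Å too short, which counts as a hit. For the carbon-oxygen bond, the optimised structure has O8-C6 measuring 2.01 Å. The forecast of 2.40 Å for O8-C6 came out 0.39 Å too long. The closed ring has C9-C4 measuring 1.56 Å at the product end of the path and O8-C6 measuring 1.43 Å.

Attention turns to the bonding itself, and the charges are IAO charges and the bond orders are of Wiberg's kind, in the IAO basis, at B3LYP-D3(BJ)/def2-SVP. The bond order of C9-C4 at the transition state, 0.35, is smaller than that of O8-C6, 0.41. Within the two partners the calculation reports a C9-S7 bond order of 1.31 at the transition state, a C4-C6 bond order of 1.44 and an S7-O8 bond order of 1.10. C9-C4 has covered 36% of the way to its product bond order, and O8-C6 has covered 42% of the way to its product bond order. The two forming bonds have made 39% of their change in bond order on average. The blind forecast that the transition state would be central does not hold: the transition state is early.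

The charges come next. Between the partners, partner A has taken up 0.06 e of charge at the transition state, and partner B has given up 0.06 e of charge at the transition state. Partner A shows -0.36 e on C9 at the reactant end of the path against -0.27 e on C9 at the transition state. Its oxygen end shows -0.81 e on O8 at the reactant end of the path against -0.68 e on O8 at the transition state. Partner B shows -0.14 e on C4 at the reactant end of the path against -0.18 e on C4 at the transition state. Its terminal carbon shows -0.29 e on C6 at the reactant end of the path against -0.17 e on C6 at the transition state.

Energy is the remaining question. What follows is electronic energy at ωB97M-V/def2-TZVP on geometries from B3LYP-D3(BJ)/def2-SVP in the gas phase wherever nothing else is named, with each barrier counted from the complex of the two partners. A first figure is a barrier of 17.0 kcal/mol in electronic energy above the complex of the two partners at B3LYP-D3(BJ)/def2-SVP in the gas phase. The cost of reaching the transition state divides into distortion and interaction. The 14.4 kcal/mol of electronic energy to distort partner A, the 8.1 kcal/mol of electronic energy to distort partner B and the electronic interaction energy of -15.8 kcal/mol between them add up to the barrier of 6.7 kcal/mol in electronic energy above the separated molecules at B3LYP-D3(BJ)/def2-SVP in the gas phase. Keep basis-set superposition in mind: with a double-zeta basis, partners that sit close use each other's basis functions, so the complex and the saddle point both come out a few kcal/mol too low relative to the separated molecules. Solvent enters next. Going from the gas phase to the SMD (solvation model based on density) continuum model of toluene at B3LYP-D3(BJ)/def2-SVP, in electronic energy, raises the barrier, counted from the separated molecules, by 2.0 kcal/mol. Going from the gas phase to the SMD (solvation model based on density) continuum model of acetonitrile at B3LYP-D3(BJ)/def2-SVP, in electronic energy, raises the barrier, counted from the separated molecules, by 2.7 kcal/mol. The step as a whole has a reaction energy in electronic energy between the minima at the two ends of the path at ωB97M-V/def2-TZVP//B3LYP-D3(BJ)/def2-SVP in the gas phase that comes to -23.1 kcal/mol. The last item is the barrier across the levels of theory. The barrier in electronic energy above the complex of the two partners in the gas phase, always with the saddle point and the minima on both sides as optimised at B3LYP-D3(BJ)/def2-SVP, comes to 17.0 kcal/mol at B3LYP-D3(BJ)/def2-SVP, 16.7 kcal/mol at B3LYP-D3(BJ)/6-31G(d), 18.1 kcal/mol at M06-2X/6-31G(d), 15.5 kcal/mol at PBE0-D3(BJ)/def2-SVP and 24.7 kcal/mol at ωB97M-V/def2-TZVP. The blind forecast of 18.0 kcal/mol for the barrier in electronic energy above the complex of the two partners at ωB97M-V/def2-TZVP//B3LYP-D3(BJ)/def2-SVP in the gas phase came out 6.7 kcal/mol too low.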